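`[CoH:1]<-1(<-[C-:3]#[O+])(<-[P:4](c2ccccc2)(c2ccccc2)c2ccccc2)(<-[CH2:5]=[CH:6]1[C@H](NC(=O)[C@@H]1CCCNC1)CCC(=O)OC)<-[C-]#[O+]`

Your organic partner is an alkene, held side-on on cobalt through C5 and C6. C5 is a bare terminal carbon with its hydrogens, while C6 carries a stereogenic carbon. That carbon holds an amide nitrogen and a chain ending in a methyl ester, and the amide carbonyl leads on to a piperidine ring. The amide, the ester and the ring nitrogen all stay off the metal in the drawing, at both ends of the step. Here is the step: `[CoH:1]<-1(<-[C-:3]#[O+])(<-[P:4](c2ccccc2)(c2ccccc2)c2ccccc2)(<-[CH2:5]=[CH:6]1[C@H](NC(=O)[C@@H]1CCCNC1)CCC(=O)OC)<-[C-]#[O+]>>[Co:1](<-[P:4](c1ccccc1)(c1ccccc1)c1ccccc1)([CH2:5][CH2:6][C@@H](CCC(OC)=O)NC([C@H]1CNCCC1)=O)(<-[C-:3]#[O+])<-[C-]#[O+]`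

What kind of step do you have in front of you? The drawing shows an insertion of an alkene into a cobalt-hydrogen bond that gives the linear alkyl. Now read the metal. What sits on it? In the starting complex Co1 holds triphenylphosphine and two carbon monoxide ligands. Beside these you find H1, bound directly to Co1, and the alkene, which makes up the rest of the metal's company. A neural network potential named OrbMol v2 supplied geometries and energies; OrbMol v2 aims to copy ωB97M-V/def2-TZVPD, and a small network trained at this level on like steps corrected energies and geometries alike.

Which atoms do the work? C6-H1 forms while Co1-H1 and Co1-C6 turn into an agostic contact. C5 stays on Co1 throughout and becomes the carbon of the alkyl, and the phosphine and the carbonyl ligands remain on the metal in the end form.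

The drawing leaves you some questions. How does the alkene stand at the start? At the start the alkene is already lined up with the bond from Co1 to H1. Where does the phosphine sit? At the start P4 stands opposite H1 on Co1, and at the end it still stands opposite H1. What happens around H1 in the end form? At the end H1 and C6 are held by Co1 in an agostic contact that is not drawn. How many ligand arrangements entered the work? One arrangement of the ligands was computed. Which spin state applies? All three points were computed as singlets. Did any other part of the molecule get a turn? No other reactive group of the molecule was tested.

Now follow the shape, starting with the hydrogen in transit. C6-H1 is 1.63 Å at the saddle and 1.23 Å in the second minimum. At the saddle point Co1-H1 reads 1.49 Å; it is 1.47 Å in the first minimum and 1.64 Å in the second minimum. At the transition state Co1-C6 reads 2.14 Å; it is 2.21 Å in the first minimum and 2.16 Å in the second minimum. What about the carbon pair of the alkene? C6-C5 is 1.36 Å in the first minimum, 1.40 Å at the saddle and 1.47 Å in the second minimum. Co1-C5 is 2.07 Å at the saddle and 1.97 Å in the second minimum. And the ligands that only look on? In the first minimum Co1-P4 is 2.19 Å, at the transition state 2.17 Å, in the second minimum 2.14 Å. Co1-C3 is 1.76 Å in the first minimum, 1.77 Å at the transition state and 1.81 Å in the second minimum.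

Finally, turn to the energies. Gas-phase electronic energy is meant, measured from the starting form. The path crosses a saddle point 1.6 kcal/mol above the start. One initial conformer lies behind the barrier. Where does it end? Counted from the start, the final form is 1.9 kcal/mol lower. The second minimum then faces 3.5 kcal/mol for the reverse step. How firmly can you hold these figures? In one direction, forward or back, the barrier lies near the error of the method. The electronic energies contain no zero-point energy, and a hydrogen moves in this step. The calculation did not choose which carbon ends on cobalt; the drawing set it.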